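`C[C:7]#[N+:3][S-:4].N#CC[N:2]=[CH2:5]>>C[C:7]1=[N:3][S:4][CH2:5][N:2]1CC#N`

`[CH:7]#[N+:3][S-:4].N#CC[N:2]=[CH2:5]>>N#CC[N:2]1[CH:7]=[N:3][S:4][CH2:5]1`

One class holds both reactions shown: taken from left to right as drawn, either one is a 1,3-dipolar cycloaddition of a nitrile sulfide to an imine.

Same in both: the imine partner, N2 doubly bonded to the methylene carbon C5, with a cyanomethyl group on N2, and a nitrile sulfide partner with the chain C7, N3, S4. On the left-hand side of the methyl member and of the hydrogen member stand these two separate molecules. On the right-hand side stands one molecule, with a five-membered ring of C7, N3, S4, C5 and N2. New on the right: C7-N2 and S4-C5, the two bonds that form. Gone: the triple bond C7-N3, which is a double bond in the ring, and the double bond N2-C5, which drops to a single bond. The one changed group sits on C7: a methyl group in the methyl member, a hydrogen atom in the hydrogen member. C7 is an atom whose bonds change, so on each side the group stands directly on a reacting atom.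

The four numbers rest on the structures optimised in the gas phase; a difference of 1.0 kcal/mol or less is too close to call; above that, the lower reaction energy is the more negative or less positive one; the reaction energies compared are electronic ones, from the single level B3LYP-D3(BJ)/def2-SVP; right-hand side less left-hand side, taken between the separate, relaxed molecules of the two sides: that is either member's reaction energy. In the gas phase the reaction energy of the methyl member is -43.7 kcal/mol and that of the hydrogen member -46.4 kcal/mol; the two differ by 2.7 kcal/mol, with the hydrogen member the lower. The methyl member's reaction energy in a conductor-like polarizable continuum model of toluene amounts to -41.7 kcal/mol, the hydrogen member's to -45.5 kcal/mol; the difference comes to 3.8 kcal/mol, and the lower value belongs to the hydrogen member. Subtracting the methyl member's reaction energy from the hydrogen member's gives the energy of a formal exchange: the hydrogen member's reaction forwards, the methyl member's backwards. On going from the gas phase to the conductor-like model of toluene the reaction energy of the methyl member shifts by +2.0 kcal/mol, the one of the hydrogen member by +0.9 kcal/mol; with its sign, the difference is -2.7 kcal/mol before and -3.8 kcal/mol after the change, 1.1 kcal/mol apart. For 71 counted pairs from 58 reactions of the class, the median shift of a reaction energy is 1.3 kcal/mol in size, the median change of a difference 0.9 kcal/mol; eight in ten differences change by 1.2 kcal/mol or less; a lower member can be named in the gas phase in 54 pairs: in the conductor-like model of toluene the same member is lower in 52, the other in 1, and the call is too close in 1; this pair is one of the pairs counted for the class. If a further pair from the class is to be judged, carry the difference in the gas phase over unchanged; eight times out of ten the difference in the conductor-like model of toluene lies within 1.2 kcal/mol of that; the lower member stays the lower in 52 of 54 pairs that can be ranked; for a single reaction energy the median shift is 1.3 kcal/mol: above a difference's 0.9 kcal/mol, yet under twice that; what is measured is the change of medium, not the error of the continuum model. Carried over unchanged, this pair's difference would be off by 1.1 kcal/mol, within the 1.2 kcal/mol allowed; the ranking is the same both times: the hydrogen member lies lower in the gas phase and in the conductor-like model of toluene.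

How often such an estimate holds was counted on some computed cases of the class; for further cases it may hold less often.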